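Start with who sits where in `C[C:9]#[N+:5][S-:1].C[C:7](C)=[CH:2]c1ccco1>>C[C:9]1=[N:5][S:1][C:7](C)(C)[C@H:2]1c1ccco1`. C9 carries a methyl group and is triple-bonded to N5, which holds the formal plus charge. S1 sits on N5 and holds the formal minus charge. In the alkene, C7 carries two methyl groups, and C2 carries one hydrogen and the furan ring. C9-C2 and S1-C7 are the two new bonds. C2-C7 drops to a single bond, and C9-N5 goes from triple to double as drawn. The product `CC1=NSC(C)(C)[C@H]1c1ccco1` has a five-membered ring.

The step drawn here, read from left to right, is a 1,3-dipolar cycloaddition of a nitrile sulfide to an alkene.

What could be guessed from the structures alone? The forecaster reasoned that this dipole was reactive and weakly bound, with a small frontier-orbital gap to the alkene. It expected an added cost from the trisubstituted alkene and from twisting the furan ring out of conjugation. For the overall energy, the forecaster reasoned that two sigma bonds would replace two pi bonds. It reasoned that the dipole would be a high-energy species, and that the step should run downhill. It expected some of that to be given back by the weak carbon-sulfur bond and the quaternary ring carbon.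

How high is the barrier? Convention for everything below: barriers are counted from the separated molecules; unless something else is named they are given in electronic energy, in the gas phase, at ωB97M-V/def2-TZVP//B3LYP-D3(BJ)/def2-SVP. The climb to the saddle point comes out as an 11.3 kcal/mol barrier in electronic energy above the separated molecules at ωB97M-V/def2-TZVP//B3LYP-D3(BJ)/def2-SVP in the gas phase. The blind forecast of 14.0 kcal/mol for the barrier in electronic energy above the separated molecules at ωB97M-V/def2-TZVP//B3LYP-D3(BJ)/def2-SVP in the gas phase lies 2.7 kcal/mol over the calculated value.

Now the zero. The other starting point is the minimum at the reactant end of the path, and there the climb is a 19.5 kcal/mol barrier in electronic energy above the complex of the two partners at ωB97M-V/def2-TZVP//B3LYP-D3(BJ)/def2-SVP in the gas phase. Same saddle point, new zero. Counted from the complex of the two partners the barrier in electronic energy at B3LYP-D3(BJ)/def2-SVP in the gas phase is 10.0 kcal/mol higher than counted from the separated molecules. Keep basis-set superposition in mind: with a double-zeta basis, partners that sit close use each other's basis functions, so the complex and the saddle point both come out a few kcal/mol too low relative to the separated molecules.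

Next question: the level of theory, with the geometries left alone. With the saddle point and the minima on both sides kept as optimised at B3LYP-D3(BJ)/def2-SVP, the barrier in electronic energy above the separated molecules in the gas phase comes to 7.6 kcal/mol at B3LYP-D3(BJ)/def2-SVP, 19.1 kcal/mol at B3LYP/6-31G(d), 8.2 kcal/mol at B3LYP-D3(BJ)/6-31G(d), 6.8 kcal/mol at PBE0-D3(BJ)/def2-SVP and 11.3 kcal/mol at ωB97M-V/def2-TZVP.

Now shift by shift. Going to the first alternative, in electronic energy in the gas phase, the change from B3LYP-D3(BJ)/def2-SVP to B3LYP/6-31G(d)//B3LYP-D3(BJ)/def2-SVP raises the barrier, counted from the separated molecules, by 11.5 kcal/mol. Swapping the basis alone, in electronic energy in the gas phase, the change from B3LYP-D3(BJ)/def2-SVP to B3LYP-D3(BJ)/6-31G(d)//B3LYP-D3(BJ)/def2-SVP moves the barrier, counted from the separated molecules, by 0.6 kcal/mol, which counts as about the same. For the other functional, in electronic energy in the gas phase, the change from B3LYP-D3(BJ)/def2-SVP to PBE0-D3(BJ)/def2-SVP//B3LYP-D3(BJ)/def2-SVP moves the barrier, counted from the separated molecules, by 0.7 kcal/mol, which counts as about the same.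

Solvent comes last. Acetonitrile first: going from the gas phase to a conductor-like polarizable continuum model of acetonitrile at B3LYP-D3(BJ)/def2-SVP, in electronic energy, raises the barrier, counted from the separated molecules, by 3.8 kcal/mol, and going from the gas phase to the SMD (solvation model based on density) continuum model of acetonitrile at B3LYP-D3(BJ)/def2-SVP, in electronic energy, raises the barrier, counted from the separated molecules, by 4.8 kcal/mol. Then toluene: going from the gas phase to a conductor-like polarizable continuum model of toluene at B3LYP-D3(BJ)/def2-SVP, in electronic energy, raises the barrier, counted from the separated molecules, by 2.0 kcal/mol, and going from the gas phase to the SMD (solvation model based on density) continuum model of toluene at B3LYP-D3(BJ)/def2-SVP, in electronic energy, raises the barrier, counted from the separated molecules, by 3.7 kcal/mol.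

Where does the step lead? The step has a -48.0 kcal/mol reaction energy in electronic energy between the separate, relaxed molecules of the two sides at ωB97M-V/def2-TZVP//B3LYP-D3(BJ)/def2-SVP in the gas phase. The path shows a -38.8 kcal/mol reaction energy in electronic energy between the minima at the two ends of the path at ωB97M-V/def2-TZVP//B3LYP-D3(BJ)/def2-SVP in the gas phase. The minima give a -27.5 kcal/mol reaction energy in electronic energy between the minima at the two ends of the path at B3LYP-D3(BJ)/def2-SVP in the gas phase. The blind forecast of -40.0 kcal/mol for the reaction energy in electronic energy between the separate, relaxed molecules of the two sides at ωB97M-V/def2-TZVP//B3LYP-D3(BJ)/def2-SVP in the gas phase lies 8.0 kcal/mol over the calculated value.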